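In `COC(=O)C[C:5](COC/[CH:2]=[CH:3]/[CH:9]=[CH2:8])=[CH2:4]>>COC(=O)C[C@@:5]12COC[C@H:2]1[CH:3]=[CH:9][CH2:8][CH2:4]2`, the bonds to be made are C8-C4 and C2-C5. No bond breaks outright: C4-C5, C3-C2 and C8-C9 each drop to a single bond, and C9-C3 rises to a double bond. A chain of a methylene, an ether oxygen and a second methylene joins C5 to C2, and C5 also carries a methylene that bears the methyl ester. The drawn product has a six-membered carbocycle made of C2, C3, C9, C8, C4 and C5, fused at C2-C5 to a five-membered ring that holds the oxygen. The step drawn here, read from left to right, is an intramolecular Diels-Alder reaction. The saddle point and the minima on both sides were optimised at B3LYP-D3(BJ)/def2-SVP in the gas phase, and every other level named below is a single point on those structures. At the saddle point the ring fusion is trans. How high is the barrier, what is the reaction energy, and how far do these numbers differ from one level to the next? Barriers are counted from the reactant at its lowest located minimum; unless something else is named they are given in electronic energy, in the gas phase, at B3LYP-D3(BJ)/def2-SVP. The reference for every comparison below is a barrier in electronic energy above the reactant at its lowest located minimum at B3LYP-D3(BJ)/def2-SVP in the gas phase that comes to 24.4 kcal/mol. Beside it stands a reaction energy of -27.9 kcal/mol in electronic energy between the separate, relaxed molecules of the two sides at B3LYP-D3(BJ)/def2-SVP in the gas phase.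

Changing the basis set alone yields a barrier in electronic energy above the reactant at its lowest located minimum at B3LYP-D3(BJ)/6-31G(d)//B3LYP-D3(BJ)/def2-SVP in the gas phase that comes to 24.1 kcal/mol. The same single point carries a reaction energy of -27.9 kcal/mol in electronic energy between the separate, relaxed molecules of the two sides at B3LYP-D3(BJ)/6-31G(d)//B3LYP-D3(BJ)/def2-SVP in the gas phase. In electronic energy in the gas phase, the change from B3LYP-D3(BJ)/def2-SVP to B3LYP-D3(BJ)/6-31G(d)//B3LYP-D3(BJ)/def2-SVP moves the barrier, counted from the reactant at its lowest located minimum, by 0.3 kcal/mol, which counts as about the same.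

A different functional on the original basis set yields a barrier in electronic energy above the reactant at its lowest located minimum at PBE0-D3(BJ)/def2-SVP//B3LYP-D3(BJ)/def2-SVP in the gas phase that comes to 21.4 kcal/mol. Between the two sides of the step stands a reaction energy of -39.5 kcal/mol in electronic energy between the separate, relaxed molecules of the two sides at PBE0-D3(BJ)/def2-SVP//B3LYP-D3(BJ)/def2-SVP in the gas phase. In electronic energy in the gas phase, the change from B3LYP-D3(BJ)/def2-SVP to PBE0-D3(BJ)/def2-SVP//B3LYP-D3(BJ)/def2-SVP lowers the barrier, counted from the reactant at its lowest located minimum, by 3.1 kcal/mol. A third functional on that basis set brings a barrier in electronic energy above the reactant at its lowest located minimum at ωB97X-D/def2-SVP//B3LYP-D3(BJ)/def2-SVP in the gas phase that comes to 27.6 kcal/mol. For the two sides, this single point has a reaction energy of -36.9 kcal/mol in electronic energy between the separate, relaxed molecules of the two sides at ωB97X-D/def2-SVP//B3LYP-D3(BJ)/def2-SVP in the gas phase. In electronic energy in the gas phase, the change from B3LYP-D3(BJ)/def2-SVP to ωB97X-D/def2-SVP//B3LYP-D3(BJ)/def2-SVP raises the barrier, counted from the reactant at its lowest located minimum, by 3.1 kcal/mol.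

The remaining level changes functional and basis set at once, and it yields a barrier in electronic energy above the reactant at its lowest located minimum at M06-2X/def2-TZVP//B3LYP-D3(BJ)/def2-SVP in the gas phase that comes to 27.8 kcal/mol. Its calculation of the two sides comes out as a reaction energy of -29.0 kcal/mol in electronic energy between the separate, relaxed molecules of the two sides at M06-2X/def2-TZVP//B3LYP-D3(BJ)/def2-SVP in the gas phase. In electronic energy in the gas phase, the change from B3LYP-D3(BJ)/def2-SVP to M06-2X/def2-TZVP//B3LYP-D3(BJ)/def2-SVP raises the barrier, counted from the reactant at its lowest located minimum, by 3.3 kcal/mol.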